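The forecaster had before it only the two drawn structures, the list of bonds that change, the method and the medium; it had no energy, no geometry and no bond order from the calculation. The reactant `C[c:9]1[n:3][nH][c:4](C)[c:8]1C` is a five-membered ring of three carbons and two adjacent nitrogens, with a methyl group on each carbon. The product `C[C:9]1=[C:8](C)[C:4]2(C)N[N:3]12` keeps every atom in place on paper but carries one additional ring bond. C4-N3 forms across the ring. This new bond divides the original ring into a four-membered ring of C9, C8, C4 and N3 and a three-membered ring made of C4, N3 and the nitrogen that bears hydrogen. In the drawn product the one remaining double bond lies between C9 and C8, and C4 has four single bonds.

From these drawings the forecaster reasoned that the delocalized stabilization of the reactant ring would be given up entirely. It reasoned that the product would have to pay for two small fused rings on top of that. The reaction was therefore expected to be very costly in energy, and the barrier was expected to lie above that cost, since the forecaster thought that the ring must pucker before any new bonding could develop. The three methyl groups were expected to leave the character of the step unchanged. The forecaster inferred from the expected cost that the transition state should look like the product. It pictured the separation of C4 and N3 as already drawn in to that of a stretched single bond, and it guessed a late transition state.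

Turning to the calculation, the path runs in one stage, and the saddle point has a single imaginary frequency of 851i cm-1. Its geometry shows C4-N3 at 1.91 Å at the transition state, to be set beside C4-N3 at 1.46 Å at the product end of the path. For the electronic side of the matter, bond orders are Wiberg bond orders in the IAO basis and charges are IAO charges, at B3LYP-D3(BJ)/def2-SVP. The calculation gives C4-N3 with a bond order of 0.45 at the transition state, and C4-N3 stands at 37% of its change in bond order. Around the four-membered ring it gives C9-C8 with a bond order of 1.60 and C9-N3 with a bond order of 1.15. The two atoms that join are polarized along the way: the calculation gives C4 with a charge of 0.06 e at the reactant end of the path and N3 with a charge of -0.26 e. At the saddle point it gives C4 with a charge of 0.33 e at the transition state and N3 with a charge of -0.40 e.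

The energies need a convention: energies are given in electronic energy at M06-2X/def2-TZVP//B3LYP-D3(BJ)/def2-SVP in the gas phase, unless something else is named, and a barrier is counted from the minimum at the reactant end of the path. The calculation gives a reaction energy of 74.8 kcal/mol in electronic energy between the minima at the two ends of the path at M06-2X/def2-TZVP//B3LYP-D3(BJ)/def2-SVP in the gas phase. As for the height of the saddle point, the same saddle point gives a barrier in electronic energy above the minimum at the reactant end of the path in the gas phase of 106.8 kcal/mol at B3LYP-D3(BJ)/def2-SVP, 101.6 kcal/mol at ωB97M-V/def2-TZVP and 103.8 kcal/mol at M06-2X/def2-TZVP.

The three guesses can now be taken one at a time. On the forming bond, the blind forecast of 1.85 Å for C4-N3 at the transition state came out 0.06 Å too short, which counts as a hit. On the energy, the blind forecast of 88.0 kcal/mol for the barrier in electronic energy above the minimum at the reactant end of the path at M06-2X/def2-TZVP//B3LYP-D3(BJ)/def2-SVP in the gas phase came out 15.8 kcal/mol too low. On the place of the saddle point along the path, the blind forecast that the transition state would be late does not hold: this is an early transition state.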